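The forecaster thought at once of a ring that splits into two fragments. I take that thought and check it against the drawing. The reactant is `COB(OC)[C@@H:2]1[O:7][O:6][O:9][C@H:3]1C`. It has a five-membered ring of two carbons and three oxygens. C2 carries the boron group with its two methoxy arms. C3 carries the methyl group. The oxygens run O7, O6, O9 from C2 round to C3.

What must happen? C2-C3 breaks. O6-O9 breaks. That cuts the ring into two parts. One part is the aldehyde `C[CH:3]=[O:9]`, built from C3 and O9. The other is `COB(/[CH:2]=[O+:7]\[O-:6])OC`, where C2 is drawn with a double bond to O7, O7 bears a formal positive charge and O6 a formal negative one. I write the whole change down with labels: `COB(OC)[C@@H:2]1[O:7][O:6][O:9][C@H:3]1C>>C[CH:3]=[O:9].COB(OC)/[CH:2]=[O+:7]\[O-:6]`.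

Now the reasoning from the structures alone. The forecaster reasoned that the oxygen-oxygen bond is the weak one of the pair and would act as the trigger. It expected the carbon-carbon bond to give way as the two fragments take up their double bonds. The forecaster argued that the empty orbital on boron could take up electron density from the emerging fragment at C2, and that this should bring the barrier down. The methyl group was thought to help the forming aldehyde a little. The forecaster judged that the step should release free energy, and that this would pull the saddle point toward the reactant side. It reasoned further that the cost of cutting two sigma bonds should push it back the other way. The guessed position was therefore central. The barrier was expected to be moderate. Both breaking bonds should be stretched at the saddle point but still short of severed. For the two distances the forecaster pictured the carbon-carbon gap as the slightly longer of the two.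

I turn to the computed geometry. I start with the carbon-carbon bond. The optimised structures have C2-C3 measuring 1.55 Å at the reactant end of the path and C2-C3 measuring 1.86 Å at the transition state. On this distance, the forecast of 2.05 Å for C2-C3 came out 0.19 Å too long.

Next the peroxide link. Here I find O6-O9 measuring 1.41 Å at the reactant end of the path and O6-O9 measuring 2.06 Å at the transition state. The forecast of 2.00 Å for O6-O9 came out 0.06 Å too short, which counts as a hit. The guess that the carbon-carbon gap would be the longer one does not hold: at the saddle point it is the shorter.

Is this a true saddle point? The frequency analysis returns a single imaginary frequency of 423i cm-1. I note what moves in that mode: C2-C3 makes up 76% of the stretching of the two breaking bonds in the imaginary mode.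

Lengths of unlike bonds are awkward to set side by side. I want bond orders. A convention to fix beforehand: the bond orders are of Wiberg's kind, in the IAO basis and the charges are IAO charges, at B3LYP-D3(BJ)/def2-SVP. The saddle point shows a bond order of 0.55 for C2-C3 at the transition state and a bond order of 0.37 for O6-O9. The two bonds that stay in the fragments come next, with a bond order of 1.14 for C2-O7 and a bond order of 1.42 for O9-C3.

How far along is each breaking bond? C2-C3 has made 42% of its change in bond order. O6-O9 has made 64% of its change in bond order. I also want the mean: on average the two breaking bonds stand at 53% of their change in bond order. As to where the saddle point lies on the path, the blind forecast that the transition state would be central holds: the saddle point is central.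

Only the height is left. For the energies, the level is ωB97X-D/def2-TZVP//B3LYP-D3(BJ)/def2-SVP in the gas phase and the energies are given in free energy (low modes after Grimme, 1 atm), unless something else is named; a barrier is counted from the reactant at its lowest located minimum. The calculation gives a barrier in free energy (low modes after Grimme, 1 atm) above the reactant at its lowest located minimum at ωB97X-D/def2-TZVP//B3LYP-D3(BJ)/def2-SVP in the gas phase that comes to 20.0 kcal/mol. Set against that number, the blind forecast of 18.0 kcal/mol for the barrier in free energy (low modes after Grimme, 1 atm) above the reactant at its lowest located minimum at ωB97X-D/def2-TZVP//B3LYP-D3(BJ)/def2-SVP in the gas phase came out 2.0 kcal/mol too low, which counts as a hit.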